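The forecaster could see the drawn structures, the bonds that change, the level and the medium; it saw no energy, no length and no bond order from the calculation. The reactant `O=[S@:4]1[CH2:6][C:3](F)=[CH:2][CH2:5][O:9]1` is a six-membered ring in which S4 carries one oxygen outside the ring and is joined inside the ring to O9 and to the methylene carbon C6. Going round the ring, C6 is attached to C3, which bears the fluorine. C3 is doubly bonded to C2, and C2 is attached to the methylene carbon C5, which is joined to O9. The products are `O=[S:4]=[O:9]` and `[CH2:5]=[CH:2][C:3](=[CH2:6])F`. To reach them, C6-S4 breaks and C5-O9 breaks. In the carbon chain C6-C3 rises to a double bond, C2-C5 rises to a double bond, and C3-C2 drops to a single bond; in the departing fragment S4-O9 rises to a double bond.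

The forecaster reasoned that the electrons would be redistributed in one cyclic array, so that no intermediate would be needed. It thought that the release of a very stable small molecule and the accompanying gain in entropy should pull the fragmentation forward. It reasoned that the breaking bonds would already be somewhat polarized toward fragmentation, and it expected from this a barrier of middling height. The fluorine on C3 was thought to do next to nothing to that barrier. The transition state was expected to lie roughly midway along the path. The forecaster judged the carbon-sulfur bond to be the longer and weaker of the two breaking bonds, and it expected this bond to be the more stretched one at the saddle point. The carbon-oxygen bond was thought to be shorter, stronger and more polar, and it was expected to be stretched by a smaller amount.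

Geometry comes before energy. In the optimised reactant the ring holds C6-S4 measuring 1.86 Å at the reactant end of the path and C5-O9 measuring 1.43 Å. The saddle point is exo, its reacting atoms form a ring of six atoms, and it has a single imaginary frequency of 382i cm-1. There the calculation finds C6-S4 measuring 2.31 Å at the transition state. The forecast of 2.45 Å for C6-S4 was 0.14 Å too long, which counts as a hit. The other ring bond to the departing fragment appears as C5-O9 measuring 1.95 Å. On this second distance, the forecast of 2.05 Å for C5-O9 was 0.10 Å too long, which counts as a hit. The guess that C6-S4 would be the more stretched bond does not hold, however: C5-O9 has lengthened more.

How far have the bonds changed at that point? A convention is needed here: bond orders are Wiberg bond orders in the IAO basis and charges are IAO charges, at B3LYP-D3(BJ)/def2-SVP. In these terms the bond order of C6-S4 at the transition state, 0.41, and that of C5-O9, 0.41, are about the same. Within the carbon chain the saddle point shows C6-C3 with a bond order of 1.36 at the transition state, C3-C2 with a bond order of 1.39 and C2-C5 with a bond order of 1.41. Expressed as progress, C6-S4 stands at 54% of its change in bond order, and C5-O9 stands at 57% of its change in bond order. As to the whole course, the path has a single stage. Regarding the place of the saddle point along it, the blind forecast that the transition state would be central holds: this is a central transition state.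

The energies remain, and their convention is this: barriers are counted from the minimum at the reactant end of the path; unless something else is named they are given in free energy (low modes after Grimme, 1 M), in the gas phase, at ωB97M-V/def2-TZVP//B3LYP-D3(BJ)/def2-SVP. Between the two ends the computed structures yield a reaction energy in free energy (low modes after Grimme, 1 M) between the minima at the two ends of the path at ωB97M-V/def2-TZVP//B3LYP-D3(BJ)/def2-SVP in the gas phase that comes to 1.1 kcal/mol. The climb from the ring to the saddle point comes out as a 22.5 kcal/mol barrier in free energy (low modes after Grimme, 1 M) above the minimum at the reactant end of the path at ωB97M-V/def2-TZVP//B3LYP-D3(BJ)/def2-SVP in the gas phase. The blind forecast of 25.0 kcal/mol for the barrier in free energy (low modes after Grimme, 1 M) above the minimum at the reactant end of the path at ωB97M-V/def2-TZVP//B3LYP-D3(BJ)/def2-SVP in the gas phase was 2.5 kcal/mol too high.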